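Question: trace the step `CC[S@@:3](=O)c1cc(F)cc(F)c1.FC(F)(F)[C:2](=[O:6])[O:7][OH:8]>>CC[S@@:3](=O)(c1cc(F)cc(F)c1)=[O:8].FC(F)(F)[C:2]([OH:6])=[O:7]` along its path from the reactant end to the product end, giving the place of the transition state and the sequence of the bond changes.

As drawn, from left to right, this step is an oxidation of a sulfoxide to a sulfone by a peracid.

At the reactant end the two partners stand as drawn. In the sulfoxide `CC[S@@:3](=O)c1cc(F)cc(F)c1`, S3 is bonded to an ethyl group, to one oxygen atom and to a phenyl ring that carries two fluorine atoms. In the peracid `FC(F)(F)[C:2](=[O:6])[O:7][OH:8]`, C2 carries the trifluoromethyl group, is double-bonded to O6 and is single-bonded to O7. O7 is bonded to O8, and O8 bears H8. On the right of the reaction stand `CC[S@@:3](=O)(c1cc(F)cc(F)c1)=[O:8]` and `FC(F)(F)[C:2]([OH:6])=[O:7]`. O8 is bonded to O7 and H8 on the left and to S3 alone on the right. H8 is bonded to O8 on the left and to O6 on the right. S3-O8 forms and H8-O6 forms. O8-H8 breaks and O8-O7 breaks. In the same step C2-O6 drops to a single bond and O7-C2 rises to a double bond.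

Throughout, energies are given in electronic energy at B3LYP-D3(BJ)/def2-SVP in the gas phase, unless something else is named, and a barrier is counted from the complex of the two partners. Likewise, bond orders are Wiberg bond orders in the IAO basis and charges are IAO charges.

The atoms to look at are S3, O8, O7, O6 and H8. 4% into the stretch of the path in which the bonds change, the electronic energy at B3LYP-D3(BJ)/def2-SVP in the gas phase stands at 6.6 kcal/mol above the complex of the two partners; S3-O8 is 2.44 Å long (bond order 0.10), H8-O6 is 1.84 Å long (0.07), O8-H8 is 0.99 Å long (0.76), O8-O7 is 1.50 Å long (0.85).

Where does the transition state lie? The transition state comes at 26% of the stretch of the path in which the bonds change. The climb to that saddle point comes to a barrier of 9.3 kcal/mol in electronic energy above the complex of the two partners at B3LYP-D3(BJ)/def2-SVP in the gas phase. Beside it stands a barrier of 17.0 kcal/mol in electronic energy above the complex of the two partners at ωB97M-V/def2-TZVP//B3LYP-D3(BJ)/def2-SVP in the gas phase.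

How far have the bonds come there in bond order? The four forming and breaking bonds have made 18% of their change in bond order at the transition state, on average: by that measure (under 40% early, over 60% late) it is early; where it lies on the way, in per cent of the stretch, is another measure. Which bond is in front at the transition state? At the transition state, S3-O8 is less advanced than O8-O7, and at the transition state, O8-H8 is less advanced than O8-O7. Of the remaining pairs, S3-O8 is further along than O8-H8 at the transition state, and at the transition state, O8-O7 is further along than H8-O6.

Do the bonds change together or one after the other? Along the path S3-O8 lags behind O8-O7, and along the path O8-H8 lags behind S3-O8. In the same way, along the path H8-O6 lags behind S3-O8. Where on the stretch does each bond reach the middle of its change? O8-O7 reaches half of its change at 33% of the stretch of the path in which the bonds change, and S3-O8 reaches half of its change at 53% of that stretch. For the two bonds at H8, O8-H8 reaches half of its change at 90% of that stretch, and H8-O6 reaches half of its change at 91% of that stretch. The path runs in one stage.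

The bonds to look at next are S3-O8 and O8-O7. 49% into the stretch of the path in which the bonds change, the electronic energy at B3LYP-D3(BJ)/def2-SVP in the gas phase stands at 5.5 kcal/mol above the complex of the two partners; S3-O8 is 1.98 Å long (bond order 0.50), H8-O6 is 1.79 Å long (0.12), O8-H8 is 1.01 Å long (0.73), O8-O7 is 1.99 Å long (0.30). At 49% of that stretch the path is not yet at its end: the energy there lies 71.4 kcal/mol above the minimum at the product end of the path. The calculation gives a reaction energy in electronic energy between the minima at the two ends of the path at B3LYP-D3(BJ)/def2-SVP in the gas phase that comes to -65.9 kcal/mol. The def2-SVP basis is too small for the bonds of oxidised sulfur. For steps of this kind the more reliable ωB97M-V/def2-TZVP puts the reaction energy about 14 kcal/mol lower than B3LYP-D3(BJ)/def2-SVP does, which would make it about -80 kcal/mol for this step.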